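`CC[C:8](C)=[N+:4]=[N-:6].COC[C:2]#[CH:5]>>CC[C@@:8]1(C)[N:4]=[N:6][CH:5]=[C:2]1COC`

`CC[C:8](C)=[N+:4]=[N-:6].C[C:2]#[CH:5]>>CC[C@@:8]1(C)[N:4]=[N:6][CH:5]=[C:2]1C`

Taken from left to right as drawn, the one reaction is a 1,3-dipolar cycloaddition of a diazo compound to an alkyne and so is the other.

The methoxymethyl member and the methyl member have the same diazo compound on the left-hand side, `CC[C:8](C)=[N+:4]=[N-:6]`: C8 carries an ethyl and a methyl group and is doubly bonded to N4, which is doubly bonded to the terminal N6, with a formal positive charge on N4 and a formal negative charge on N6. Beside it stands an alkyne with the triple bond C2-C5, where C5 carries a hydrogen and C2 carries the group that varies. The right-hand side of each member is a single molecule with a five-membered ring of C8, N4, N6, C5 and C2. Two bonds are new on that side, C8-C2 and N6-C5. C8-N4 drops to a single bond, C2-C5 drops to a double bond, and the formal charges on N4 and N6 are gone. The one group changed is the substituent on C2: methoxymethyl in the methoxymethyl member, methyl in the methyl member. On the left-hand side it sits directly on C2, an atom whose bonds change. On the right-hand side it sits on the same atom, now a ring carbon joined to C8 and C5. The oxygen of the methoxymethyl group stands two bonds away from C2.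

Two reaction energies within 1.0 kcal/mol of each other are too close to call; otherwise the more negative one is named as the lower; the reaction energies compared are electronic ones, from the single level B3LYP-D3(BJ)/def2-SVP; the four numbers rest on the structures optimised in the gas phase; both reaction energies are defined alike: the difference between the separate, relaxed molecules of the two sides, with the left-hand side subtracted.

The reaction energies in the gas phase are -58.4 kcal/mol (the methoxymethyl member) and -56.5 kcal/mol (the methyl member), so that the methoxymethyl member lies 1.9 kcal/mol lower.

For the reaction energy in a conductor-like polarizable continuum model of toluene the calculation returns -59.2 kcal/mol for the methoxymethyl member and -57.0 kcal/mol for the methyl member: a difference of 2.2 kcal/mol, and the methoxymethyl member lies lower.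

Run the methyl member's reaction forwards and the methoxymethyl member's backwards, on paper: the energy of that exchange is the methyl member's reaction energy less the methoxymethyl member's.

Between the gas phase and the conductor-like model of toluene the shifts in reaction energy are -0.8 kcal/mol for the methoxymethyl member, -0.5 kcal/mol for the methyl member; the difference was +1.9 kcal/mol and becomes +2.2 kcal/mol: a change of 0.3 kcal/mol.

In this class, where 329 pairs of 315 reactions are counted, 0.3 kcal/mol is the median size of a difference's change, 0.5 kcal/mol that of a reaction energy's shift; in eight pairs out of ten the change is 0.8 kcal/mol or less; a lower member can be named in the gas phase in 261 pairs: in the conductor-like model of toluene the same member is lower in 241, the other in none, and the call is too close in 20; that count includes this pair.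

In the case of one more pair from this class, the difference in the gas phase serves as the estimate in the conductor-like model of toluene, to within 0.8 kcal/mol eight times out of ten; in 241 of the 261 ranked pairs the lower member stays the same; one reaction energy alone shifts by 0.5 kcal/mol in the median, more than the 0.3 kcal/mol of a difference but short of double; the accuracy of the continuum model is not what these counts test.

The rule, applied to this pair, misses by 0.3 kcal/mol, within the 0.8 kcal/mol allowed; the methoxymethyl member stays the lower member, in the gas phase and in the conductor-like model of toluene.

How often such an estimate holds was counted on some computed cases of the class; for further cases it may hold less often.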